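By what path does the rearrangement `C[C:9](=O)[CH2:5][C:3](N)=[C:7]=O>>C[C:9](=O)[C:7](=O)[C:3](N)=[CH2:5]` run, where does its transition state lie and how high is its barrier?

The ring in which the bonds change has four atoms: C3, C5, C9 and C7. In the reactant three of its sides are drawn: C9, the carbonyl carbon of the acetyl group, is bonded to C5, the methylene carbon; C5 is bonded to C3, which carries the amino group; and C3 is joined by a double bond to C7, which in turn has a double bond to oxygen. The fourth side, C7-C9, is absent from the reactant and present in the product. C7-C9 forms and C9-C5 breaks, so the acetyl group moves from C5 to C7. C3-C5 rises to a double bond, giving the methylene end of the product, and C7-C3 drops to a single bond, leaving C7 as a second carbonyl carbon next to C9. The product therefore holds two adjacent carbonyl groups, and C3 keeps its amino group. Of the four changes, one bond forms, one breaks and two change order.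

The heights and the timing of these changes lie beyond the drawing, and the calculation supplies them. Energies are given in electronic energy at B3LYP-D3(BJ)/def2-SVP in the gas phase, unless something else is named, and a barrier is counted from the minimum at the reactant end of the path. Charges are IAO charges and bond orders are Wiberg bond orders in the IAO basis.

To follow the path, watch the gap between C7 and C9 and the bond C9-C5. At 24% of the stretch of the path in which the bonds change the electronic energy at B3LYP-D3(BJ)/def2-SVP in the gas phase is 43.7 kcal/mol above the minimum at the reactant end of the path, with C7-C9 at 1.96 Å (bond order 0.32), C9-C5 at 1.62 Å (0.85).

Where does the transition state lie? The transition state lies at 40% of the stretch of the path in which the bonds change, and judged by how far the bond changes have come, the transition state is central.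

How high is it? The calculation gives a barrier of 50.9 kcal/mol in electronic energy above the minimum at the reactant end of the path at B3LYP-D3(BJ)/def2-SVP in the gas phase. Beside it stands a barrier of 52.5 kcal/mol in electronic energy above the minimum at the reactant end of the path at ωB97M-V/def2-TZVP//B3LYP-D3(BJ)/def2-SVP in the gas phase.

Do C7-C9 and C9-C5 change together or one after the other? C7-C9 is further along than C9-C5 at the transition state. C7-C9 is half changed at 33% of the stretch of the path in which the bonds change, and C9-C5 is half changed at 48% of that stretch.

In how many stages does the path run? The path runs in one stage.

Further along, the atoms to watch are again C7 and C9, with C5 on the other side of C9. At 49% of the stretch of the path in which the bonds change the electronic energy at B3LYP-D3(BJ)/def2-SVP in the gas phase is 48.5 kcal/mol above the minimum at the reactant end of the path, with C7-C9 at 1.69 Å (bond order 0.71), C9-C5 at 1.91 Å (0.46).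

The point at 49% of that stretch is not the path's end: its energy stands 60.5 kcal/mol above the minimum at the product end of the path. The calculation finds a reaction energy in electronic energy between the minima at the two ends of the path at B3LYP-D3(BJ)/def2-SVP in the gas phase that comes to -12.0 kcal/mol.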